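`C[C@@H:9](C1CCCC1)[C:4](=O)[CH:3]=[N+:1]=[N-:5]>>C[C@@H:9](C1CCCC1)[CH:3]=[C:4]=O.[N:1]#[N:5]`

`C[C@@H:9](C1OCCO1)[C:4](=O)[CH:3]=[N+:1]=[N-:5]>>C[C@@H:9](C1OCCO1)[CH:3]=[C:4]=O.[N:1]#[N:5]`

The two reactions drawn here belong to one class: read from left to right, each is a Wolff rearrangement.

The single change between the two structures is the group on C9: a cyclopentyl group in the cyclopentyl member, a 1,3-dioxolan-2-yl group in the 1,3-dioxolan-2-yl member. The cyclopentyl group is a ring of five carbon atoms. The 1,3-dioxolan-2-yl group is a five-membered ring of three carbon atoms and two oxygen atoms, joined to the rest of the molecule through the carbon that stands between the two oxygens. Each reactant is an alpha-diazo ketone: C3 bears one hydrogen and the diazo unit N1-N5, and it is bonded to the carbonyl carbon C4. C4 is bonded to C9, a stereocentre that also carries a methyl group and a hydrogen. In both members the C3-N1 bond breaks, the C9-C4 bond breaks and the new bond C9-C3 forms. C4-C3 rises to a double bond. N1-N5, drawn double in the reactant, is the triple bond of dinitrogen in the product. The changed group sits directly on C9, an atom that loses one bond and gains another. The products of each reaction are dinitrogen and a ketene, in which C3 carries hydrogen and C9, and C4 bears the oxygen.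

A barrier means, for both members, the height above the reactant at its lowest located minimum; which barrier is the lower is said only for gaps over 1.0 kcal/mol; the kind of energy and the medium stay the same throughout: electronic energy, in the gas phase; both levels are asked on one set of geometries, optimised at B3LYP-D3(BJ)/def2-SVP.

The cyclopentyl member comes to a barrier of 37.4 kcal/mol at M06-2X/def2-TZVP, the 1,3-dioxolan-2-yl member to one of 36.0 kcal/mol; the 1,3-dioxolan-2-yl member's is the lower by 1.4 kcal/mol.

At ωB97M-V/def2-TZVP the calculation gives 33.7 kcal/mol for the cyclopentyl member and 31.6 kcal/mol for the 1,3-dioxolan-2-yl member: the two lie 2.1 kcal/mol apart, and the 1,3-dioxolan-2-yl member has the lower barrier.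

Between M06-2X/def2-TZVP and ωB97M-V/def2-TZVP the two barriers move by -3.7 kcal/mol (the cyclopentyl member) and -4.4 kcal/mol (the 1,3-dioxolan-2-yl member); the gap, the 1,3-dioxolan-2-yl member's barrier less the cyclopentyl member's, goes from -1.4 kcal/mol to -2.1 kcal/mol: a move of 0.7 kcal/mol.

Among 135 counted pairs that 108 reactions of the class form, a single barrier moves by a median of 4.1 kcal/mol, the gap of a pair by a median of 0.3 kcal/mol, signs left aside; eight of ten gaps keep within 0.5 kcal/mol; among the 82 pairs with a called gap at M06-2X/def2-TZVP the order is the same at ωB97M-V/def2-TZVP for 81, the other way round for none and too close to call for 1; the count holds this pair too.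

If a further pair of this class is in question, carry the gap over from M06-2X/def2-TZVP to ωB97M-V/def2-TZVP unchanged and allow 0.5 kcal/mol, which covers eight cases of ten; against a gap's 0.3 kcal/mol, a barrier's own median move is 4.1 kcal/mol: twice as much or more; none of these numbers says how accurate either level is.

With 0.7 kcal/mol, the move of this pair's gap lies beyond the 0.5 kcal/mol that eight of ten keep; the order of the two holds, with the 1,3-dioxolan-2-yl member the lower at M06-2X/def2-TZVP as at ωB97M-V/def2-TZVP.

How often such an estimate holds was counted on some computed cases of the class; for further cases it may hold less often.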